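What sits on the reacting atoms? In `CC[C:4](C)=[N+:3]=[N-:9]` the diazo carbon C4 carries a methyl and an ethyl group and is joined through N3 to the terminal nitrogen N9. In `[CH2:6]=[CH:2]C(N)=O` the alkene carbon C2 bears the amide group, while C6 is a bare methylene end. The product `CC[C@:4]1(C)[N:3]=[N:9][CH2:6][C@@H:2]1C(N)=O` is a five-membered ring: C4-C2 forms and N9-C6 forms, and C2-C6 and C4-N3 each drop to a single bond.

What would one expect from these structures alone? The forecaster reasoned that the amide group pulls down the empty orbital of the alkene, so that its pairing with the alkyl-bearing dipole should be favourable. The forecaster thought that building a quaternary carbon next to the amide-bearing carbon would push the barrier up somewhat. For the reaction energy, the forecaster argued that trading two pi bonds for two sigma bonds should release much energy, and it reasoned that the lost conjugation of amide and alkene would temper this.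

How high is the climb? A convention comes before any value: what follows is electronic energy at ωB97M-V/def2-TZVP on geometries from B3LYP-D3(BJ)/def2-SVP in the gas phase wherever nothing else is named, with each barrier counted from the separated molecules. For this saddle point, whose reacting atoms form a ring of five atoms, the calculation finds a 7.4 kcal/mol barrier in electronic energy above the separated molecules at ωB97M-V/def2-TZVP//B3LYP-D3(BJ)/def2-SVP in the gas phase. The blind forecast of 14.0 kcal/mol for the barrier in electronic energy above the separated molecules at ωB97M-V/def2-TZVP//B3LYP-D3(BJ)/def2-SVP in the gas phase came out 6.6 kcal/mol too high. The far side of the step lies at a -42.3 kcal/mol reaction energy in electronic energy between the separate, relaxed molecules of the two sides at ωB97M-V/def2-TZVP//B3LYP-D3(BJ)/def2-SVP in the gas phase. As to that quantity, the blind forecast of -40.0 kcal/mol for the reaction energy in electronic energy between the separate, relaxed molecules of the two sides at ωB97M-V/def2-TZVP//B3LYP-D3(BJ)/def2-SVP in the gas phase came out 2.3 kcal/mol too high.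

What does the kind of energy do to the same saddle point? With vibrations in their ground state counted, going from electronic energy to electronic energy with zero-point energy at B3LYP-D3(BJ)/def2-SVP in the gas phase raises the barrier, counted from the separated molecules, by 2.0 kcal/mol. One kind further, going from electronic energy to enthalpy at B3LYP-D3(BJ)/def2-SVP in the gas phase moves the barrier, counted from the separated molecules, by 0.9 kcal/mol, which counts as about the same. The free energy comes next, as a 23.3 kcal/mol barrier in free energy (harmonic, 1 atm) above the separated molecules at ωB97M-V/def2-TZVP//B3LYP-D3(BJ)/def2-SVP in the gas phase. With the low modes treated separately the optimised structures yield a 23.5 kcal/mol barrier in free energy (low modes after Grimme, 1 atm) above the separated molecules at ωB97M-V/def2-TZVP//B3LYP-D3(BJ)/def2-SVP in the gas phase.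

Which standard state is meant? A free energy for dissolved species refers each of them to a concentration of one mole per litre and not to the pressure of an ideal gas. Referred to that state, the step has a 21.7 kcal/mol barrier in free energy (low modes after Grimme, 1 M) above the separated molecules at ωB97M-V/def2-TZVP//B3LYP-D3(BJ)/def2-SVP in the gas phase.

What do other levels give on the same geometries? Side by side, the barrier in electronic energy above the separated molecules in the gas phase, always with the saddle point and the minima on both sides as optimised at B3LYP-D3(BJ)/def2-SVP, comes to 3.9 kcal/mol at B3LYP-D3(BJ)/def2-SVP, 2.7 kcal/mol at B3LYP-D3(BJ)/6-31G(d), 7.0 kcal/mol at ωB97X-D/def2-SVP and 7.4 kcal/mol at ωB97M-V/def2-TZVP.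

And a surrounding medium? For the polar one, going from the gas phase to the SMD (solvation model based on density) continuum model of acetonitrile at B3LYP-D3(BJ)/def2-SVP, in electronic energy, raises the barrier, counted from the separated molecules, by 2.1 kcal/mol. For toluene, going from the gas phase to the SMD (solvation model based on density) continuum model of toluene at B3LYP-D3(BJ)/def2-SVP, in electronic energy, raises the barrier, counted from the separated molecules, by 1.5 kcal/mol.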